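Question: for the rearrangement `CNC(=O)[C@H:1]([O:5][CH:2]=[CH2:9])[CH:3]=[CH2:7]>>CNC(=O)/[CH:1]=[CH:3]/[CH2:7][CH2:9][CH:2]=[O:5]`, how far does the computed barrier differ from one level of theory to another when every level is applied to the same set of optimised geometries?

Start from the structures as drawn. In the reactant `[CH2:9]=[CH:2][O:5][C@H:1]([CH:3]=[CH2:7])C(=O)NC`, C1 is a stereocentre that carries four things: a hydrogen, the N-methyl amide group through its carbonyl carbon, the ether oxygen O5 and the vinyl group made of C3 and C7. O5 in turn bears a second vinyl group, made of C2 and C9. The two terminal methylene carbons, C7 and C9, are the open ends of a chain of six atoms that runs from C9 through C2, O5, C1 and C3 to C7. In the product `CNC(=O)/[CH:1]=[CH:3]/[CH2:7][CH2:9][CH:2]=[O:5]` the bond C9-C7 forms and the bond O5-C1 breaks. C2-O5 rises to a double bond, which gives the aldehyde, and C1-C3 rises to a double bond next to the amide carbonyl. C9-C2 drops to a single bond, and C3-C7 drops to a single bond as well. At the saddle point the reacting atoms form a ring of six atoms in a chair shape, with the amide carbonyl s-cis to the forming C1-C3 double bond.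

The saddle point and the minima on both sides were optimised at one level, and every other level is a single point on those geometries. For the energies, the level is B3LYP-D3(BJ)/def2-SVP in the gas phase and the energies are given in electronic energy, unless something else is named; a barrier is counted from the reactant at its lowest located minimum.

What does going from the geometry's own level to each other level do to the barrier? Taking the levels by name, set against B3LYP-D3(BJ)/def2-SVP, B3LYP/6-31G(d)//B3LYP-D3(BJ)/def2-SVP lowers the barrier, counted from the reactant at its lowest located minimum, by 1.2 kcal/mol, both in electronic energy in the gas phase. Next, set against B3LYP-D3(BJ)/def2-SVP, M06-2X/6-31G(d)//B3LYP-D3(BJ)/def2-SVP raises the barrier, counted from the reactant at its lowest located minimum, by 6.7 kcal/mol, both in electronic energy in the gas phase. Then, set against B3LYP-D3(BJ)/def2-SVP, ωB97M-V/def2-TZVP//B3LYP-D3(BJ)/def2-SVP raises the barrier, counted from the reactant at its lowest located minimum, by 6.4 kcal/mol, both in electronic energy in the gas phase.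

How high is the barrier itself at each level? In full, on the geometries optimised at B3LYP-D3(BJ)/def2-SVP, the saddle point's and those of the minima on both sides, the barrier in electronic energy above the reactant at its lowest located minimum in the gas phase comes to 26.5 kcal/mol at B3LYP-D3(BJ)/def2-SVP, 25.2 kcal/mol at B3LYP/6-31G(d), 27.5 kcal/mol at B3LYP/def2-SVP, 33.2 kcal/mol at M06-2X/6-31G(d) and 32.9 kcal/mol at ωB97M-V/def2-TZVP.

What of the reaction energy? The geometry's own level yields a -18.7 kcal/mol reaction energy in electronic energy between the separate, relaxed molecules of the two sides at B3LYP-D3(BJ)/def2-SVP in the gas phase. The single points come to a -21.5 kcal/mol reaction energy in electronic energy between the separate, relaxed molecules of the two sides at B3LYP/6-31G(d)//B3LYP-D3(BJ)/def2-SVP in the gas phase and a -20.1 kcal/mol reaction energy in electronic energy between the separate, relaxed molecules of the two sides at B3LYP/def2-SVP//B3LYP-D3(BJ)/def2-SVP in the gas phase. The remaining two levels yield a -17.8 kcal/mol reaction energy in electronic energy between the separate, relaxed molecules of the two sides at M06-2X/6-31G(d)//B3LYP-D3(BJ)/def2-SVP in the gas phase and a -18.1 kcal/mol reaction energy in electronic energy between the separate, relaxed molecules of the two sides at ωB97M-V/def2-TZVP//B3LYP-D3(BJ)/def2-SVP in the gas phase.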